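The forecaster had the drawn structures, the bonds that change and the question asked, and it had no number of the calculation. The reaction as drawn is `c1(-c2c[c:3]([O-:5])c(S(=O)(N)=O)cc2)c(C2CCCCC2)nc(o1)C.[CH3:8][Br:6]>>c1c(c[c:3](c(c1)S(N)(=O)=O)[O:5][CH3:8])-c1oc(nc1C1CCCCC1)C.[Br-:6]`. The change drawn is a halide displacement at carbon by an aryloxide. In the reactants O5 is bonded to the ring carbon C3 and carries the formal negative charge, and C8 is the methyl carbon bonded to Br6. The ring carbon next to C3 bears the sulfonamide group, and an oxazole ring with methyl and cyclohexyl groups stands on the same benzene ring. In the products O5 is bonded to C8, and Br6 is bromide. O5-C8 forms and C8-Br6 breaks.

The forecaster pictured O5 attacking C8 from the side opposite Br6 in one step. It reasoned that the anion and the bromomethane would first fall together into an attractive well. The saddle point would then rise from that well and should lie close to the separated limit. The forecaster judged the oxide a weak nucleophile, since its charge should spread into the ring. It expected the sulfonamide group to withdraw further charge. It thought an internal contact between that group and O5 would have to be partly given up at the saddle point. Such a stabilised anion should push the barrier above that of a simple phenoxide. The large polarisable framework should pull it back slightly. The forecaster concluded that the saddle point should sit somewhat above the separated partners. For the geometry, the forecaster reasoned that a stabilised oxide would be traded for bromide. It expected a moderate energy release and a fairly central saddle point. That structure should show a stretched C8-Br6 bond and a partly formed O5-C8 contact.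

The energies and structures were obtained with a neural network potential, OrbMol v2. Numbers mean gas-phase electronic energy, counted from the separate molecules, unless noted. The climb to the saddle point comes out as an 8.2 kcal/mol barrier. The blind guess of 3.0 kcal/mol for the barrier ended up 5.2 kcal/mol too low. The barrier belongs to a single initial conformer.

Charges and Wiberg bond orders were computed with GFN2-xTB. The three reacting atoms show an angle O5-C8-Br6 of 177° in the transition structure. The two bonds at C8 appear with a bond order of 0.34 for O5-C8 at the saddle and a bond order of 0.57 for C8-Br6. The link from O5 to the ring has a bond order of 1.32 for C3-O5. The substrate has given up charge at the transition state, and the bromomethane has taken up charge at the transition state.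

Next come the distances. The bromine side of the methyl group has C8-Br6 of length 1.95 Å at the start of the path, against C8-Br6 at 2.39 Å at the saddle point. The forecast of 2.32 Å for C8-Br6 turned out 0.07 Å too short. The oxygen side shows O5-C8 of length 1.44 Å at the product end of the path, against O5-C8 at 2.00 Å at the transition state. The forecast of 1.97 Å for O5-C8 came out 0.03 Å too short. The potential was built to copy ωB97M-V/def2-TZVPD.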